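`c1cc([C:7]([CH:6]=[C:3]=[O:9])=[O:5])co1.[CH2:8]=[O:2]>>c1cc([C:7]2=[CH:6][C:3](=[O:9])[O:2][CH2:8][O:5]2)co1`

`c1cc([C:7]([CH:6]=[C:3]=[O:9])=[O:5])co1.FC(F)(F)[CH:8]=[O:2]>>FC(F)(F)[C@H:8]1[O:5][C:7](c2ccoc2)=[CH:6][C:3](=[O:9])[O:2]1`

Taken from left to right as drawn, each of the two reactions is a [4+2] cycloaddition of an alpha-oxoketene with a carbonyl compound to a 1,3-dioxin-4-one.

Both members start from one and the same alpha-oxoketene. In it, C7 carries the furan ring and the oxygen O5 and is bonded to C6, and C6 is bonded to the ketene carbon C3, which carries O9. The partner beside it on the left-hand side is where the two members differ: the hydrogen member has formaldehyde, the trifluoromethyl member has trifluoroacetaldehyde, each with its carbonyl carbon C8 and its carbonyl oxygen O2. The right-hand side of each member is one molecule, built on a six-membered ring. Its ring atoms run O5, C8, O2, C3, C6, C7 and back to O5. The right-hand side has two bonds that the left-hand side lacks: O5-C8 and C3-O2 form. Every pair of atoms bonded on the left-hand side is still bonded on the right-hand side, so no bond is gone outright. O5-C7, C6-C3 and C8-O2 each drop to a single bond, and C7-C6 rises to a double bond. The one group that is changed stands on C8: a hydrogen in the hydrogen member, a trifluoromethyl group in the trifluoromethyl member. On the left-hand side that group sits directly on the carbonyl carbon, an atom whose bonds change. On the right-hand side it sits on that same atom, the ring carbon between O5 and O2.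

The reaction energies compared are electronic ones, for the gas phase; either member's reaction energy is a difference between the separate, relaxed molecules of the two sides: right-hand side less left-hand side; the four numbers rest on the structures optimised at B3LYP-D3(BJ)/def2-SVP; two reaction energies within 1.0 kcal/mol of each other are too close to call; otherwise the more negative one is named as the lower.

The hydrogen member's reaction energy at B3LYP-D3(BJ)/def2-SVP amounts to -37.3 kcal/mol, the trifluoromethyl member's to -36.6 kcal/mol: a difference of 0.7 kcal/mol, too close to call.

For the reaction energy at B3LYP-D3(BJ)/def2-TZVP the calculation returns -30.8 kcal/mol for the hydrogen member and -28.0 kcal/mol for the trifluoromethyl member; the two differ by 2.8 kcal/mol, with the hydrogen member the lower.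

The trifluoromethyl member's reaction energy less the hydrogen member's equals the energy of an exchange on paper, in which the trifluoromethyl member's reaction runs forwards and the hydrogen member's backwards.

Between B3LYP-D3(BJ)/def2-SVP and B3LYP-D3(BJ)/def2-TZVP the shifts in reaction energy are +6.5 kcal/mol for the hydrogen member, +8.6 kcal/mol for the trifluoromethyl member; the difference between the two changes by 2.1 kcal/mol, from +0.7 kcal/mol to +2.8 kcal/mol.

For 824 counted pairs from 468 reactions of the class, signs aside, the median is 7.5 kcal/mol for a reaction energy's shift and 0.5 kcal/mol for a difference's change, and 1.0 kcal/mol bounds the change in eight pairs out of ten; ranking is possible at B3LYP-D3(BJ)/def2-SVP for 551 pairs: at B3LYP-D3(BJ)/def2-TZVP the ranking comes out the same in 502, opposite in none, too close to call in 49; the pairs counted for the class include this pair.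

For a pair of the class that was not counted, estimate the difference at B3LYP-D3(BJ)/def2-TZVP by the one at B3LYP-D3(BJ)/def2-SVP; eight times out of ten the two lie within 1.0 kcal/mol; in 502 of the 551 ranked pairs the lower member stays the same; single reaction energies are shifted at least twice as much, 7.5 kcal/mol against 0.5 kcal/mol in the median; the accuracy of either level is not what these counts test.

For this pair the rule is off by 2.1 kcal/mol, a miss outside the 1.0 kcal/mol that covers eight pairs in ten; no ranking can be given at B3LYP-D3(BJ)/def2-SVP; at B3LYP-D3(BJ)/def2-TZVP the hydrogen member is the lower.

How often such an estimate holds was counted on some computed cases of the class; for further cases it may hold less often.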